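`N#CC/[CH:1]=[CH:2]/[O:4][CH2:6][CH:5]=[CH2:7]`

A methylene group bearing the cyano group sits on C1, and the ether oxygen O4 sits on C2, in the step `N#CC/[CH:1]=[CH:2]/[O:4][CH2:6][CH:5]=[CH2:7]>>N#CC[C@H:1]([CH2:7][CH:5]=[CH2:6])[CH:2]=[O:4]`. As drawn, from left to right, this step is a Claisen-type [3,3]-sigmatropic rearrangement of an allyl vinyl or allyl aryl ether, sulfide or amine. The reactant is an open-chain ether: O4 joins the vinyl carbon C2 to the allylic methylene carbon C6, and C5 links C6 to the terminal alkene carbon C7. Across the C1-C2 double bond, the methylene group and O4 are drawn trans. The product is an open-chain aldehyde with C2 as its carbonyl carbon. Its C1 carries four different groups, namely one hydrogen, C2, the methylene group bearing the cyano group and the allyl chain attached through C7, and is drawn in one configuration. C1-C7 forms and O4-C6 breaks. C2-O4 rises to a double bond, and C1-C2 drops to a single bond. C6-C5 rises to a double bond, and C5-C7 drops to a single bond, with C6 as the methylene end of the product's alkene. Only the level of the energy changes: the geometries are those of B3LYP-D3(BJ)/def2-SVP; each reaction energy is taken between the reactant and the product, each at its lowest located minimum; the energies are electronic, in the gas phase. At M06-2X/def2-TZVP this step's reaction energy is -16.5 kcal/mol; at ωB97M-V/def2-TZVP it is -19.0 kcal/mol: the reaction energy shifts by -2.5 kcal/mol. In this class, with 2,197 steps counted, shifts run from -3.4 kcal/mol to -1.4 kcal/mol in eight cases of ten, with a median of -2.6 kcal/mol; this step is among those counted and lies inside that span. As to a further step of the class, the reaction energy at ωB97M-V/def2-TZVP is estimated as the one at M06-2X/def2-TZVP less 2.6 kcal/mol, usually to within 1.2 kcal/mol, as far as that span reaches from the median; such a margin covers the move from one level to the other and says nothing of the error left at the second. This step by the rule: -16.5 kcal/mol less 2.6 kcal/mol comes to -19.1 kcal/mol; the calculation at ωB97M-V/def2-TZVP has -19.0 kcal/mol, 0.1 kcal/mol away, inside the margin.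

How often such an estimate holds was counted on some computed cases of the class; for further cases it may hold less often.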